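A methyl group and a cyano group flank the moving bond of `[c:3]1([cH:4]c2c(cnc(c2)NC(C2CC2)=O)c(N)[c:9]1[C:8]#N)-[c:10]1[cH:2]ncc[c:5]1[CH3:1]`, compound P, and the same pair flank the moving bond of `[c:17]12c([nH]c(=O)[c:19](C#[N:13])[c:18]1-[c:20]1[cH:15]cc[n:11]1[CH3:16])[C@@H](C)CC[CH2:14]2`, compound Q. In each the step is the passage of two joined aromatic rings through a common plane. In compound P the bond joins a pyridine ring to the benzene ring of a fused bicyclic system, whose second ring is also a pyridine. In compound Q the bond joins a five-membered pyrrole ring to a six-membered pyridone ring, and that pyridone is fused to a saturated carbocycle. The methyl group of compound P sits on a ring carbon, whereas the methyl group of compound Q sits on the ring nitrogen. OrbMol v2 (a neural network potential) supplied both geometries and energies. Compound P comes first, with its flanking atoms. Around C10-C3 of compound P, C5 bears a methyl group, C2 bears a hydrogen, C9 bears a cyano group and C4 bears a hydrogen. Going through the plane brings C5 of compound P past C4 and C2 past C9. The zero is the first minimum, with gas-phase electronic energy. This reference gives a 14.7 kcal/mol barrier for compound P. Each barrier comes from one starting conformer only. The end of compound P lies at 0.1 kcal/mol against the start, which counts as level. The twist about C10-C3 of compound P reads 1° in the transition state, against about 65° at the start and about 70° at the end. At the saddle point the dihedral angle C5-C10-C3-C9 of compound P comes to 179°. Two contacts follow in the saddle geometry. The hydrogen H1 belongs to the methyl group on C5, and H4 sits on C4. At the saddle point, where C5 of compound P meets C4, H1···H4 is down to 1.91 Å. H2 sits on C2, and C8 is the cyano carbon on C9. Where C2 of compound P passes C9, H2···C8 closes to 2.03 Å at the transition state. The bond itself and a neighbouring angle complete the picture. C10-C3 of compound P moves from 1.49 Å through 1.51 Å at the transition state to 1.49 Å. The angle C10-C3-C4 of compound P keeps the value 120° from start to end. The potential approximates ωB97M-V/def2-TZVPD. Compound Q follows in the same order. Next to the axis of compound Q, N11 bears a methyl group, C15 bears a hydrogen, C17 belongs to a fused ring and C19 bears a cyano group. At the transition state C17 of compound Q faces C15 and C19 faces N11. The second case carries a 20.7 kcal/mol barrier for compound Q. End minus start of compound Q comes to 0.9 kcal/mol, and the two count as level. At the transition state the twist about C18-C20 of compound Q comes to 6°; it is about 60° at the start and about 65° at the end. At the transition state the torsion angle C17-C18-C20-N11 of compound Q comes to 180°. H14 sits on the methylene carbon of the saturated ring bonded to C17, and H15 sits on C15. At the saddle point, where C17 of compound Q meets C15, H14···H15 is down to 1.82 Å. H16 belongs to the methyl group on N11, and N13 is the cyano nitrogen on C19. At the saddle point, where C19 of compound Q meets N11, N13···H16 is down to 2.42 Å. C18-C20 of compound Q moves from 1.47 Å through 1.47 Å at the transition state to 1.48 Å. The angle C19-C18-C20 of compound Q moves from 120° through 127° at the saddle to 119°. A single way over the top was located for each molecule, and others may exist. Set side by side, the two cases give a single difference in energy. The barrier of compound Q is 6.0 kcal/mol higher than that of compound P. Far from the bond, compound P carries an amino group and a cyclopropane amide on its bicyclic system, and compound Q carries a ring carbonyl, a ring nitrogen bearing hydrogen, and a methyl-bearing stereocentre on the saturated ring. The molecules differ in more than the groups beside the axis.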